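`CC(=O)O/[CH:3]=[CH:4]/[CH:9]=[CH2:2].C[N:7]=[O:6]>>CC(=O)O[C@H:3]1[CH:4]=[CH:9][CH2:2][N:7](C)[O:6]1`

`[CH2:2]=[CH:9][CH:4]=[CH2:3].C[N:7]=[O:6]>>C[N:7]1[CH2:2][CH:9]=[CH:4][CH2:3][O:6]1`

Each of the two reactions drawn here, read from left to right, is a hetero-Diels-Alder reaction of a diene with a heterodienophile.

Both reactions share one partner, nitrosomethane, in which nitrogen N7 carries a methyl group and is double-bonded to oxygen O6. Both also share a four-carbon diene, running C2, C9, C4, C3 along the chain, with one double bond at each end. In the acetoxy member, C3 bears the acetoxy group, attached through its ester oxygen and drawn trans to C9 across the double bond between C3 and C4. In the hydrogen member, the diene is butadiene, and a hydrogen stands in that place on C3. That group is the one difference between the two reactions, and it sits on an atom that gains a bond.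

In both members, two bonds form: C2-N7 and C3-O6. As drawn, C2-C9, C4-C3 and N7-O6 each drop to a single bond, and C9-C4 rises to a double bond.

Each product is a six-membered dihydro-oxazine ring of C3, C4, C9, C2, N7 and O6, with the methyl group on N7. In the acetoxy member's product, C3 is a stereocentre, drawn as one enantiomer, and carries both O6 and the ester oxygen.

Both levels are asked on one set of geometries, optimised at B3LYP-D3(BJ)/def2-SVP; electronic energy and the gas phase hold for every barrier here; either member's barrier starts from the separated molecules; gaps of 1.0 kcal/mol or less are left uncalled. The members are compared by their exo transition states, and the endo ones are left out.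

For the acetoxy member the barrier at M06-2X/def2-TZVP is 17.9 kcal/mol, for the hydrogen member it is 21.1 kcal/mol; the gap is 3.2 kcal/mol, and the lower barrier is the acetoxy member's.

The barriers at ωB97M-V/def2-TZVP are 18.2 kcal/mol for the acetoxy member and 21.9 kcal/mol for the hydrogen member, a gap of 3.7 kcal/mol with the acetoxy member as the lower.

From M06-2X/def2-TZVP to ωB97M-V/def2-TZVP the acetoxy member's barrier moves by +0.3 kcal/mol and the hydrogen member's by +0.8 kcal/mol: the gap (the hydrogen member's barrier less the acetoxy member's) goes from +3.2 kcal/mol to +3.7 kcal/mol and so moves by 0.5 kcal/mol.

For the 527 pairs counted in this class, which 530 reactions make up, a gap moves by 0.2 kcal/mol in the median where a barrier moves by 0.5 kcal/mol (sizes alone), and by 0.4 kcal/mol or less in eight pairs of ten; counted over the 379 pairs whose gap is called at M06-2X/def2-TZVP: the same order at ωB97M-V/def2-TZVP in 361, the other order in none, too close to call in 18; the count holds this pair too.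

As for a further pair of this class, what the gap is at M06-2X/def2-TZVP serves as the estimate at ωB97M-V/def2-TZVP, and 0.4 kcal/mol is what eight of ten keep within; a barrier by itself moves by 0.5 kcal/mol in the median, at least twice as far as a gap (0.2 kcal/mol); the 0.4 kcal/mol comes from the spread of the gaps' moves and holds nothing of the error of either level.

This pair's gap moves by 0.5 kcal/mol, beyond the 0.4 kcal/mol that eight of ten keep; and the order stands: the lower barrier is the acetoxy member's at M06-2X/def2-TZVP and at ωB97M-V/def2-TZVP.

How often such an estimate holds was counted on some computed cases of the class; for further cases it may hold less often.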